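`C1CC1[N+:8](=[CH2:2])[O-:1].C1[CH:3]=[CH:7]1`

When only the group on N8 changes across five members, which quantity goes along with the barrier?

What do the five members share? Each is a single step between two molecules, written out for the cyclopropyl member as `C1CC1[N+:8](=[CH2:2])[O-:1].C1[CH:3]=[CH:7]1>>C1CC1[N:8]1[CH2:2][C@H:3]2C[C@H:7]2[O:1]1`. The reactant `[CH2:2]=[N+:8]([O-:1])C1CC1` carries a positive charge on N8 and a negative charge on O1, with a double bond between N8 and C2. Its partner, cyclopropene `[CH:7]1=[CH:3]C1`, is the same in all five, and its double bond joins C3 and C7. Two bonds form, C2-C3 and O1-C7. C2-N8 drops to a single bond, and C3-C7 drops to a single bond. The reacting atoms form a ring of five atoms at the transition state: N8, C2, C3, C7 and O1. In the product `C1CC1N1C[C@H]2C[C@H]2O1` the formal charges are gone, and the ring of the cyclopropene survives, its third carbon standing outside the bond changes.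

Where does the variation sit? N8 stands between C2 and O1, the two atoms of this reactant that take up the new bonds, and N8 itself takes up neither. The group on it lies outside the ring of reacting atoms. The drawn structures fall into two groups by the atom bonded to N8. In the phenyl member `C=[N+]([O-])c1ccccc1` and the cyclopropyl member, that atom is a ring carbon. In the ethyl member `C=[N+]([O-])CC`, the allyl member `C=CC[N+](=C)[O-]` and the (methoxycarbonyl)methyl member `C=[N+]([O-])CC(=O)OC`, it is a methylene carbon, and these three part only beyond that carbon.

How high is the barrier in each? Unless something else is named, an energy here is an electronic energy at ωB97M-V/def2-TZVP on geometries from B3LYP-D3(BJ)/def2-SVP in the gas phase, and a barrier is counted from the separated molecules. The lowest barriers in electronic energy above the separated molecules at ωB97M-V/def2-TZVP//B3LYP-D3(BJ)/def2-SVP in the gas phase in the series are about the same: 2.5 kcal/mol for the phenyl member and 3.4 kcal/mol for the (methoxycarbonyl)methyl member. Next comes a 4.6 kcal/mol barrier in electronic energy above the separated molecules at ωB97M-V/def2-TZVP//B3LYP-D3(BJ)/def2-SVP in the gas phase for the allyl member. The barrier in electronic energy above the separated molecules at ωB97M-V/def2-TZVP//B3LYP-D3(BJ)/def2-SVP in the gas phase for the cyclopropyl member, 5.6 kcal/mol, and that for the ethyl member, 5.9 kcal/mol, are about the same. Across all five the calculation spans a range of 3.4 kcal/mol between the lowest and the highest value of the barrier in electronic energy above the separated molecules at ωB97M-V/def2-TZVP//B3LYP-D3(BJ)/def2-SVP in the gas phase in the series.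

How does the energy of the finished step compare across the same five? In rising order of the reaction energy in electronic energy between the separate, relaxed molecules of the two sides at ωB97M-V/def2-TZVP//B3LYP-D3(BJ)/def2-SVP in the gas phase: the phenyl member, -63.1 kcal/mol; the (methoxycarbonyl)methyl member, -61.6 kcal/mol; the allyl member, -59.8 kcal/mol, and the cyclopropyl member, -59.2 kcal/mol, and the ethyl member, -58.9 kcal/mol, about the same.

Does the reaction energy go along with the barrier here?

Among the five members, in every pair that differs in both, the lower barrier in electronic energy above the separated molecules at ωB97M-V/def2-TZVP//B3LYP-D3(BJ)/def2-SVP in the gas phase goes with the lower reaction energy between the separate, relaxed molecules of the two sides; in one further pair the barrier differs though the reaction energy does not.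

By bond order is meant the Wiberg bond order in the IAO basis, at B3LYP-D3(BJ)/def2-SVP. How far have the two new bonds come at the transition state? The transition state is early in all five members.

Which of C2-C3 and O1-C7 has come further in each member? At the transition state of the ethyl member, C2-C3 and O1-C7 are about equally far along, and C2-C3 and O1-C7 are about equally far along at the transition state of the allyl member. At the transition state of the phenyl member, C2-C3 and O1-C7 are about equally far along, and at the transition state of the (methoxycarbonyl)methyl member, C2-C3 and O1-C7 are about equally far along. C2-C3 has covered 29% of the way to its product bond order at the transition state of the cyclopropyl member, and O1-C7 has covered 24% of the way to its product bond order.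

One distance remains to be read, the one between the methylene end of the reactant and the cyclopropene carbon that it meets. The optimised structures have C2-C3 at 2.27 Å at the transition state of the cyclopropyl member, C2-C3 at 2.32 Å at the transition state of the ethyl member and C2-C3 at 2.32 Å at the transition state of the allyl member. Then come C2-C3 at 2.33 Å at the transition state of the (methoxycarbonyl)methyl member and C2-C3 at 2.36 Å at the transition state of the phenyl member.

Does the C2-C3 distance at the transition state go along with the barrier?

Among the five members, in every pair that differs in both, the lower barrier in electronic energy above the separated molecules at ωB97M-V/def2-TZVP//B3LYP-D3(BJ)/def2-SVP in the gas phase goes with the longer C2-C3 distance at the transition state; in three further pairs the barrier differs though that distance does not.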